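In `O=c1o[cH:2][cH:9][cH:1][c:3]1Cl.CS[C:5]#[CH:7]>>CS[C:5]1=[CH:7][C@:3]2(Cl)C(=O)O[C@H:2]1[CH:9]=[CH:1]2`, chlorine stands on C3, and C3 is bonded to the carbonyl carbon of the ring. C2 carries a hydrogen and is bonded to the ring oxygen. On the other partner, the methylthio group stands on C5, while C7 carries a hydrogen.

The ring of `O=c1o[cH:2][cH:9][cH:1][c:3]1Cl` has six atoms. The two new bonds are C3-C7 and C2-C5: the sulfur-bearing carbon joins the carbon next to the ring oxygen, and the hydrogen-bearing end of the triple bond joins the chlorine-bearing carbon. C1-C9 rises to a double bond, while C3-C1 and C9-C2 drop to a single bond and C5-C7 drops from a triple to a double bond. In `CS[C:5]1=[CH:7][C@@:3]2(Cl)[CH:1]=[CH:9][C@@H:2]1OC2=O`, C2 and C3 are linked through three bridges of two atoms each: C5 and C7, C9 and C1, and the ring oxygen with the carbonyl carbon.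

The step drawn here, read from left to right, is a Diels-Alder reaction of a 2-pyrone with an alkyne.

How high is the barrier on the way to this product? What follows is electronic energy at ωB97M-V/def2-TZVP on geometries from B3LYP-D3(BJ)/def2-SVP in the gas phase wherever nothing else is named, with each barrier counted from the separated molecules. The calculation finds a barrier of 19.4 kcal/mol in electronic energy above the separated molecules at ωB97M-V/def2-TZVP//B3LYP-D3(BJ)/def2-SVP in the gas phase.

Where else can the count begin? The two partners also form a complex, and that minimum at the reactant end of the path is a second starting point. The same saddle point also carries a barrier of 24.6 kcal/mol in electronic energy above the complex of the two partners at ωB97M-V/def2-TZVP//B3LYP-D3(BJ)/def2-SVP in the gas phase.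

How far apart do the two zeros lie on the level that gave the geometries? Counted from the complex of the two partners the barrier in electronic energy at B3LYP-D3(BJ)/def2-SVP in the gas phase is 6.8 kcal/mol higher than counted from the separated molecules. The depth of the complex is no sharp number here: in a double-zeta basis close partners borrow each other's basis functions, and that lowers both the complex and the transition state by a few kcal/mol against the separated molecules.

What becomes of the number when the structures stay and the method changes? Keeping the structures of the saddle point and of the minima on both sides as B3LYP-D3(BJ)/def2-SVP gave them, the barrier in electronic energy above the separated molecules in the gas phase is 15.2 kcal/mol at B3LYP-D3(BJ)/def2-SVP, 17.7 kcal/mol at M06-2X/6-311+G(d,p), 15.3 kcal/mol at PBE0-D3(BJ)/def2-TZVP, 21.3 kcal/mol at ωB97X-D/6-311+G(d,p) and 19.4 kcal/mol at ωB97M-V/def2-TZVP.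

Each method can also be set beside the one that gave the geometries. Set against B3LYP-D3(BJ)/def2-SVP, M06-2X/6-311+G(d,p)//B3LYP-D3(BJ)/def2-SVP raises the barrier, counted from the separated molecules, by 2.5 kcal/mol, both in electronic energy in the gas phase. Next, set against B3LYP-D3(BJ)/def2-SVP, PBE0-D3(BJ)/def2-TZVP//B3LYP-D3(BJ)/def2-SVP moves the barrier, counted from the separated molecules, by 0.1 kcal/mol, which counts as about the same, both in electronic energy in the gas phase. Then, set against B3LYP-D3(BJ)/def2-SVP, ωB97X-D/6-311+G(d,p)//B3LYP-D3(BJ)/def2-SVP raises the barrier, counted from the separated molecules, by 6.1 kcal/mol, both in electronic energy in the gas phase.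

Does a surrounding continuum move the barrier? For the polar-named pair of models the calculation has two answers. Going from the gas phase to a conductor-like polarizable continuum model of acetonitrile at B3LYP-D3(BJ)/def2-SVP, in electronic energy, raises the barrier, counted from the separated molecules, by 1.9 kcal/mol. With the second model of that solvent, going from the gas phase to the SMD (solvation model based on density) continuum model of acetonitrile at B3LYP-D3(BJ)/def2-SVP, in electronic energy, raises the barrier, counted from the separated molecules, by 1.1 kcal/mol. The other solvent also comes with two models. Going from the gas phase to a conductor-like polarizable continuum model of toluene at B3LYP-D3(BJ)/def2-SVP, in electronic energy, moves the barrier, counted from the separated molecules, by 1.0 kcal/mol, which counts as about the same. Then, going from the gas phase to the SMD (solvation model based on density) continuum model of toluene at B3LYP-D3(BJ)/def2-SVP, in electronic energy, moves the barrier, counted from the separated molecules, by 0.3 kcal/mol, which counts as about the same.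

Where does the step lead?

The step has a -31.9 kcal/mol reaction energy in electronic energy between the minima at the two ends of the path at B3LYP-D3(BJ)/def2-SVP in the gas phase.

It also has a -35.9 kcal/mol reaction energy in electronic energy between the minima at the two ends of the path at ωB97M-V/def2-TZVP//B3LYP-D3(BJ)/def2-SVP in the gas phase.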